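`COCO[C:2](=[O:1])[N:9](C)[SiH3:4]`

Take the molecule as it is drawn at the reactant end of the path. Si4 is bonded to N9, and it carries three hydrogens. N9 also holds a methyl group and C2. C2 is the carbonyl carbon: O1 is its doubly bonded oxygen, and a second oxygen on C2 leads into a short chain with a methyl group at its tip. Here is the whole change as drawn: `COCO[C:2](=[O:1])[N:9](C)[SiH3:4]>>COCO/[C:2]([O:1][SiH3:4])=[N:9]\C`. As drawn, from left to right, this step is a 1,3-shift of a silyl group from nitrogen to oxygen.

Compare the two sides atom by atom. In the drawing on the right Si4 stands on O1, so Si4-O1 forms and Si4-N9 breaks. In the same step, N9-C2 rises to a double bond and C2-O1 drops to a single bond. The methyl group on N9 and the chain on C2 keep their bonds as drawn. For anyone handling this compound, the practical matter is what this move costs and how the path runs.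

Two conventions come in here. Energies are given in electronic energy at B3LYP-D3(BJ)/def2-SVP in the gas phase, unless something else is named, and a barrier is counted from the minimum at the reactant end of the path. By bond order is meant the Wiberg bond order in the IAO basis, by charge the IAO charge.

Start with the two atoms that matter to Si4, namely O1 and N9. 1% into the stretch of the path in which the bonds change, the electronic energy at B3LYP-D3(BJ)/def2-SVP in the gas phase stands at 2.7 kcal/mol above the minimum at the reactant end of the path; Si4-O1 is 2.51 Å long (bond order 0.09), Si4-N9 is 1.80 Å long (0.78).

Where does the transition state lie along the stretch in which these bonds change? The transition state comes at 52% of the stretch of the path in which the bonds change, and judged by how far the bond changes have come, the transition state is central.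

And how high is it? The calculation gives a barrier of 19.6 kcal/mol in electronic energy above the minimum at the reactant end of the path at B3LYP-D3(BJ)/def2-SVP in the gas phase. Right beside it stands a barrier of 17.4 kcal/mol in electronic energy above the minimum at the reactant end of the path at ωB97M-V/def2-TZVP//B3LYP-D3(BJ)/def2-SVP in the gas phase.

How many stages does the path have? The path has a single stage.

What about the two bonds on silicon: at what point along the path does each reach its midway mark? Si4-O1 is half changed at 45% of the stretch of the path in which the bonds change, and Si4-N9 is half changed at 53% of that stretch.

Turn back to Si4 and its two neighbours, O1 and N9. 99% into the stretch of the path in which the bonds change, the electronic energy at B3LYP-D3(BJ)/def2-SVP in the gas phase stands at 14.1 kcal/mol above the minimum at the reactant end of the path; Si4-O1 is 1.74 Å long (bond order 0.68), Si4-N9 is 2.56 Å long (0.13). For the whole step, the calculation finds a 13.2 kcal/mol reaction energy in electronic energy between the minima at the two ends of the path at B3LYP-D3(BJ)/def2-SVP in the gas phase.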